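What actually happens to the atoms when this open chain becomes a ring?

Read the groups off the drawing: in `C/[C:4]([N:1]=[N+:5]=[N-:3])=[N:8]\c1ccc(Cl)cc1>>C[c:4]1[n:1][n:5][n:3][n:8]1-c1ccc(Cl)cc1`, the reacting nitrogen N8 carries a chlorophenyl group, with the chlorine para to that nitrogen, while C4, next to it, carries a methyl group and an azide group attached through N1.

As drawn, from left to right, this step is an azide-tetrazole ring closure.

The left side is a single open-chain molecule, in which N8 is joined to C4 by a double bond. Its azide group is drawn as a chain of three nitrogens, N1, N5 and N3, with a formal plus charge on the middle atom N5 and a formal minus charge on the terminal atom N3. The right side is also a single molecule, a tetrazole: a five-membered ring of one carbon and four nitrogens, drawn with no formal charges. One new bond appears in the drawing: N8-N3 forms, and this closes the ring. The drawing shows no bond that breaks outright. With the ring written in alternating single and double bonds, C4-N1 rises to a double bond, and N8-C4 and N1-N5 each drop to a single bond. N3, bonded to one atom on the left, is bonded to two on the right. N8 has two bonded neighbours on the left and three on the right, one of them the new partner N3.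

Each reaction energy is the difference between the reactant and the product, each at its lowest located minimum: what the product side has, less what the reactant side has; the level is B3LYP-D3(BJ)/def2-SVP in the gas phase, for geometries and harmonic frequencies too; throughout this class one molecule becomes another; 298.15 K, every species an ideal gas at 1 atm.

The electronic reaction energy of this step, -11.3 kcal/mol, becomes -8.6 kcal/mol in free energy: the correction amounts to +2.7 kcal/mol.

The entropy term alone comes to +1.9 kcal/mol: as many molecules leave as entered, and what changes is mostly vibration; beside the entropy term stands +0.8 kcal/mol of zero-point energy and thermal enthalpy.

Taking every class together, over 14,077 computed steps in which one molecule becomes another, none larger than 26 non-hydrogen atoms, the median correction is 0.0 kcal/mol, four in five from -1.7 kcal/mol to +2.8 kcal/mol; a step of an unknown class can go by its electronic reaction energy alone, give or take 2.8 kcal/mol.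

For the 401 steps counted in this class alone the correction has a median of +2.2 kcal/mol and spans +1.9 kcal/mol to +2.7 kcal/mol in four cases of five; the step told here stands at the upper end of that range.

The finer rule puts the reaction energy in free energy of a further step of the class at its electronic reaction energy plus 2.2 kcal/mol, margin 0.5 kcal/mol, that range's farthest reach from its median; it is the correction's spread that the margin measures: how accurate the reaction energy is at this level is another matter.

This step by the coarser rule: -11.3 kcal/mol unchanged, against -8.6 kcal/mol from the calculation, a gap of 2.7 kcal/mol, inside that rule's margin of 2.8 kcal/mol.

With the class known, -11.3 kcal/mol plus 2.2 kcal/mol comes to -9.1 kcal/mol, which leaves 0.5 kcal/mol to the computed -8.6 kcal/mol, inside the class's margin of 0.5 kcal/mol; on this step the class's rule is the closer of the two.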